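The first thought on seeing the drawing is of one carbon changing partners: `[H]/N=[CH:3]/[CH:6](C)/[C:2](N)=[N:5]/C>>[H]/N=[CH:3]/[N:5](C)/[C:2](N)=[CH:6]/C`. On the left, C3 carries the imine nitrogen with its hydrogen and is bonded to the saturated carbon C6. C6 also holds a methyl group and is joined to C2. C2 bears an amino group and a double bond to N5, and N5 carries a methyl group. On the right, C3 is bonded to N5, and C6 keeps its methyl group but is now joined to C2 by a double bond. The left side has two carbon-nitrogen double bonds, one in the imine and one at C2. The right side keeps the imine double bond and has its other double bond between C2 and C6. So C3-C6 breaks and N5-C3 forms, while N5-C2 drops to a single bond and C2-C6 rises to a double bond. Three questions come from the drawing: how high is the climb, how long are the two changing bonds at the top, and what does the top look like?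

The forecaster pictured a concerted shift through a four-membered ring of C3, C6, C2 and N5. The forecaster reasoned that such a shift would be costly because C3 would have to bond to both ends at once across a tight ring with poor overlap. The imine nitrogen on C3 should help through its lone pair and pi system. The amino group on C2 should support any positive character developing at that carbon. N5 should also be a good nucleophilic end for the incoming carbon. The forecaster concluded that these aids should keep the barrier under the extreme of a forbidden hydrocarbon shift, but that the tight ring would still exact its price.

The forecaster judged the two sides fairly balanced. It reasoned that the reactant would have amidine conjugation and an isolated imine, and that the product would have an enamine conjugated with the amino group and an imidoyl group on nitrogen. The forecaster concluded that a nearly thermoneutral, symmetric-looking transfer should put the transition state near the middle of the path. The forecaster expected both partial bonds to have come about equally far, which would mean a central transition state. It expected C3-C6 to be clearly stretched at that point. N5-C3 should have a similar length there, slightly shorter since a bond between nitrogen and carbon should be the shorter kind.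

Now to the calculation. Energies are given in electronic energy at ωB97M-V/def2-TZVP//B3LYP-D3(BJ)/def2-SVP in the gas phase, unless something else is named, and a barrier is counted from the minimum at the reactant end of the path. Between the two ends the calculation gives a reaction energy of 2.3 kcal/mol in electronic energy between the minima at the two ends of the path at ωB97M-V/def2-TZVP//B3LYP-D3(BJ)/def2-SVP in the gas phase. The step itself costs a barrier of 51.5 kcal/mol in electronic energy above the minimum at the reactant end of the path at ωB97M-V/def2-TZVP//B3LYP-D3(BJ)/def2-SVP in the gas phase. The blind forecast of 38.0 kcal/mol for the barrier in electronic energy above the minimum at the reactant end of the path at ωB97M-V/def2-TZVP//B3LYP-D3(BJ)/def2-SVP in the gas phase came out 13.5 kcal/mol too low.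

Next comes the geometry at the top of that climb. The optimised structure has a single imaginary frequency of 370i cm-1, and along the path the bonds change in one stage. Of the stretching of the two forming and breaking bonds in the imaginary mode, C3-C6 makes up 76%. The breaking bond starts out as C3-C6 measuring 1.51 Å at the reactant end of the path, and the top of the path has C3-C6 measuring 1.82 Å at the transition state. The forecast of 2.05 Å for C3-C6 came out 0.23 Å too long. For the new bond the reference is N5-C3 measuring 1.38 Å at the product end of the path, and the top of the path has N5-C3 measuring 1.55 Å at the transition state. The forecast of 2.00 Å for N5-C3 came out 0.45 Å too long.

Bond orders are Wiberg bond orders in the IAO basis and charges are IAO charges, at B3LYP-D3(BJ)/def2-SVP. For N5 the path opens with a charge of -0.38 e on N5 at the reactant end of the path and reaches a charge of -0.13 e on N5 at the transition state. C6 shows a charge of -0.12 e on C6 at the reactant end of the path and a charge of -0.24 e on C6 at the transition state. C3 carries a charge of 0.06 e on C3 at the reactant end of the path and a charge of 0.13 e on C3 at the transition state. The two bonds at C2 show C2-C6 with a bond order of 1.08 and N5-C2 with a bond order of 1.47. The two bonds that carry the shift stand with N5-C3 with a bond order of 0.78 and C3-C6 with a bond order of 0.64. N5-C3 has covered 67% of the way to its product bond order, and C3-C6 has covered 36% of the way to its product bond order. These bonds have thus advanced less equally than the forecaster expected, with N5-C3 ahead. On average the two forming and breaking bonds stand at 51% of their change in bond order. As to the look of the top of the path, the blind forecast that the transition state would be central holds: this is a central transition state.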